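`CC(=O)[N-:6][N+:7](C)=[CH2:4].Fc1ccccc1[C:3]#[CH:9]`

Which bonds have to be made and broken here, and where do C4-C3 and N6-C9 come in? Read the step as drawn: `CC(=O)[N-:6][N+:7](C)=[CH2:4].Fc1ccccc1[C:3]#[CH:9]>>CC(=O)[N:6]1[N:7](C)[CH2:4][C:3](c2ccccc2F)=[CH:9]1`. As drawn, from left to right, this step is a 1,3-dipolar cycloaddition of an azomethine imine to an alkyne.

Start on the left with `[CH2:4]=[N+:7](C)[N-:6]C(C)=O`. It holds a chain of three atoms: C4, N7 and N6. C4 is a methylene end, joined by a double bond to N7. N7 carries the formal positive charge and a methyl group, and N6 carries the formal negative charge and an acetyl group. Now take the partner, `[CH:9]#[C:3]c1ccccc1F`. Its triple bond lies between C3 and C9, at the end of the molecule. C9 bears one hydrogen. C3 bears a benzene ring, and the fluorine sits on the ring carbon next to the one joined to C3.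

What has to be made? Two bonds: C4-C3 joins the methylene end to the substituted alkyne carbon, and N6-C9 joins the negatively charged nitrogen to the terminal alkyne carbon. What has to be broken? No bond breaks outright. C4-N7 drops to a single bond, and C3-C9, triple on the left, is a double bond on the right.

What is new in `CC(=O)[N:6]1[CH:9]=[C:3](c2ccccc2F)[CH2:4][N:7]1C`? You find a five-membered ring of N6, N7, C4, C3 and C9, with no formal charge on either nitrogen, C4 now a ring methylene, and C9 bearing N6 beside its hydrogen.

Geometries from B3LYP-D3(BJ)/def2-SVP; on them electronic energies in the gas phase, barriers from the separated molecules. The barrier of this step: 5.5 kcal/mol at B3LYP-D3(BJ)/def2-SVP; 9.4 kcal/mol at B3LYP-D3(BJ)/def2-TZVP; the move, +3.9 kcal/mol. The moves of 392 steps computed alike in its class have the median +4.2 kcal/mol; the middle eight tenths reach from +3.2 kcal/mol to +5.2 kcal/mol: this step lies inside that span. The B3LYP-D3(BJ)/def2-TZVP barrier of a next step computed alike is estimated from its B3LYP-D3(BJ)/def2-SVP barrier by adding the class's median, and 1.0 kcal/mol is the allowance: in eight of ten cases or more a counted step stayed within the allowance. By themselves this step's two barriers differ by 3.9 kcal/mol; after the median is added the sum, 9.7 kcal/mol, stands 0.3 kcal/mol away, within the allowance. This step is one of the 392 steps counted.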